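`CC(C)(C)[C:3](=O)[O:2]/[CH:1]=[CH:4]\[CH:9]=[N:7]\C`

The bond to make is N7-C3 and the bond to break is O2-C3, in the reaction `CC(C)(C)[C:3](=O)[O:2]/[CH:1]=[CH:4]\[CH:9]=[N:7]\C>>CC(C)(C)[C:3](=O)[N:7](C)/[CH:9]=[CH:4]\[CH:1]=[O:2]`. As drawn, from left to right, this step is a 1,5-shift of an acyl group from oxygen to nitrogen. The reactant is an open-chain molecule with an ester at one end and an imine at the other. C3 is the carbonyl carbon of that ester: it carries a carbonyl oxygen, a carbon with three methyl groups, and O2. O2 is joined to C1, and C1 is doubly bonded to C4: an enol ester. C4 is singly bonded to C9, and C9 is doubly bonded to N7, which bears a methyl group. O2, C1, C4, C9 and N7 make a chain of five atoms, and C1, C4 and C9 each carry one hydrogen. In the product N7 is an amide nitrogen, bonded to C3, C9 and its methyl group. C1-O2 rises to a double bond, and C1 is now an aldehyde carbon. C9-C4 rises to a double bond. C4-C1 drops to a single bond, and N7-C9 drops to a single bond. The barriers told here are electronic energies, all at B3LYP-D3(BJ)/def2-SVP; the zero of every barrier is the reactant at its lowest located minimum; every structure stays as optimised in the gas phase; a solvent model changes the energy alone. In the gas phase this step's barrier is 12.2 kcal/mol; in a conductor-like polarizable continuum model of toluene it is 11.5 kcal/mol, a shift of -0.7 kcal/mol with the change of medium. With 155 steps of this class counted, the same change of medium shifts the barrier by -0.9 kcal/mol in the median, and by -1.5 kcal/mol to -0.2 kcal/mol in eight of ten; this step belongs to those counted and lies within that span. For a further step that belongs to this class, the class's rule gives that step's barrier in the conductor-like model of toluene as the one in the gas phase less 0.9 kcal/mol, in most cases within 0.7 kcal/mol, the span's greatest distance from the median; no error of a continuum model is in that margin, only the spread of the shift; the margin of this class is larger than half of its median shift (0.7 kcal/mol against 0.9 kcal/mol): in eight of ten counted steps the barrier shifts the same way, by -1.5 kcal/mol at one end and -0.2 kcal/mol at the other. This step's barrier by the rule is 12.2 kcal/mol less 0.9 kcal/mol, which is 11.3 kcal/mol; the barrier computed in the conductor-like model of toluene is 11.5 kcal/mol, and that leaves 0.2 kcal/mol, inside the margin; had nothing been taken off, 0.7 kcal/mol would lie between the two.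

How often such an estimate holds was counted on some computed cases of the class; for further cases it may hold less often.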